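Let us begin with what the forecaster could see, and what it could not. It had the two structures, the bonds that change, the level, the medium and the question. It had no energy, no distance and no charge from the calculation. You now get the same view of the step: `C[S@@:5]([CH2:1][C:8](Cl)=[CH2:3])=[N:4]C(=O)c1c(F)c(F)c(F)c(F)c1F>>C[S:5][N:4](C(=O)c1c(F)c(F)c(F)c(F)c1F)[CH2:3][C:8](Cl)=[CH2:1]`

The step drawn here, read from left to right, is a [2,3] rearrangement of an allyl sulfilimine to an N-allyl sulfenamide.

What can you read off the drawing? On the left, S5 carries a methyl group and is doubly bonded to N4. S5 also holds the chain through C1. N4 carries the pentafluorobenzoyl group, a carbonyl attached to a ring with five fluorines on it. C8 bears a chlorine and is doubly bonded to C3. On the right, S5 keeps its methyl group and its link to N4, now drawn as a single bond. Which bonds have to change? C1-S5 breaks and C3-N4 forms. C8-C1 rises to a double bond, and C3-C8 drops to a single bond. The chain has thus moved from sulfur to nitrogen and has turned end for end.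

Now think along with the forecaster. The forecaster pictured the reactant as ylide-like, with a polarised sulfur-nitrogen bond and a negatively charged, nucleophilic nitrogen. It reasoned that the product would be an ordinary amide with a neutral divalent sulfur. The forecaster concluded that the step should run strongly downhill, and that the transition state should therefore lie toward the reactant side. At that point the breaking bond was expected to be only moderately stretched, and the forming bond was expected to be still long.

What about the height of the barrier? The forecaster reasoned that the pentafluorobenzoyl group would pull electron density out of the nitrogen lone pair and raise the barrier somewhat. It argued that the same group would also make sulfur more positive and weaken the carbon-sulfur bond, and that this would partly compensate. The forecaster thought the chlorine on C8 would stabilise the allylic character developing across C1, C8 and C3. The forecaster guessed a value for the barrier and a distance for each of the two bonds, and it judged that the transition state would be early.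

Now we turn to the calculation, and we take the climb before the geometry. Here, energies are given in free energy (harmonic, 1 atm) at ωB97M-V/def2-TZVP//B3LYP-D3(BJ)/def2-SVP in the gas phase and a barrier is counted from the reactant at its lowest located minimum, unless something else is named.

How high is the barrier? One set of structures, the saddle point and the minima on both sides as optimised at B3LYP-D3(BJ)/def2-SVP, gives a barrier in free energy (harmonic, 1 atm) above the reactant at its lowest located minimum in the gas phase of 14.5 kcal/mol at B3LYP-D3(BJ)/def2-SVP, 20.7 kcal/mol at M06-2X/6-311+G(d,p), 19.6 kcal/mol at ωB97X-D/def2-SVP, 23.5 kcal/mol at ωB97X-D/def2-TZVP and 24.2 kcal/mol at ωB97M-V/def2-TZVP. The blind forecast of 21.0 kcal/mol for the barrier in free energy (harmonic, 1 atm) above the reactant at its lowest located minimum at ωB97M-V/def2-TZVP//B3LYP-D3(BJ)/def2-SVP in the gas phase proved 3.2 kcal/mol too low.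

And the two ends of the path? Between them the calculation has a reaction energy that comes to -18.7 kcal/mol between the reactant and the product, each at its lowest located minimum, in free energy (harmonic, 1 atm) at ωB97M-V/def2-TZVP//B3LYP-D3(BJ)/def2-SVP in the gas phase.

Next, look at the geometry of the saddle point, one bond at a time. The forming bond stands with C3-N4 measuring 2.28 Å at the transition state, on its way to C3-N4 measuring 1.46 Å at the product end of the path. The blind forecast of 2.10 Å for C3-N4 at the transition state proved 0.18 Å too short.

What of the breaking bond? Its path runs from C1-S5 measuring 1.84 Å at the reactant end of the path to C1-S5 measuring 2.32 Å at the transition state. The forecast of 2.40 Å for C1-S5 proved 0.08 Å too long, which counts as a hit.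

Distances give you only part of the answer, so we add the electronic description. For what comes next, charges are IAO charges and bond orders are Wiberg bond orders in the IAO basis, at B3LYP-D3(BJ)/def2-SVP.

What does the transition state look like in these terms? For the two bonds on the drawn list it carries a bond order of 0.26 for C3-N4 at the transition state and a bond order of 0.47 for C1-S5. Along the carbon chain you find a bond order of 1.35 for C8-C1 and a bond order of 1.54 for C3-C8.

Where does the charge sit? On sulfur the path runs from S5 with a charge of 0.88 e at the reactant end of the path to S5 with a charge of 0.62 e at the transition state. On nitrogen it runs from N4 with a charge of -0.68 e at the reactant end of the path to N4 with a charge of -0.55 e at the transition state.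

How far along is each bond? C3-N4 has covered 26% of the way to its product bond order. C1-S5 has covered 48% of the way to its product bond order. At the transition state, C3-N4 is less advanced than C1-S5. The two forming and breaking bonds have made 37% of their change in bond order on average at the transition state.

And the course of the path as a whole? The path has a single stage, and along the path C1-S5 changes before C3-N4.

Finally, the position of the saddle point on that path: the blind forecast that the transition state would be early holds: the transition state is early.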